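On seeing `C=[C:8]=[C:2](C)C.C[CH2:5][NH:3]O>>C=[C:8]([C:2](C)(C)[NH:3]O)[CH2:5]C`, the forecaster thought of a four-centre transfer. Partner A is `C[CH2:5][NH:3]O`, which bears N3 and C5, and partner B is `C=[C:8]=[C:2](C)C`, which bears C2 and C8. Reading the two sides against each other, N3 bonds to C2, the ethyl carbon C5 leaves N3 and bonds to C8, and C2-C8 drops to a single bond. No hydrogen moves. N3 keeps its hydroxyl group and its own hydrogen, and C2 keeps its two methyl groups. C8, the central carbon of the allene, keeps its double bond to the methylene end. In the drawn product C2 is bonded to N3, to C8 and to the two methyl carbons, while C8 carries the ethyl group.

The forecaster reasoned that a four-centre process of this kind would have no favourable orbital pathway. It expected the migrating carbon to bridge N3 and C8 with poorly directed bonding. The barrier should then stand above those of ordinary pericyclic or nucleophilic additions. The forecaster judged that the substituents would bring no real relief. The forecaster reasoned that the geometry would force both bond changes to advance at the same time. It pictured the transition state as central. The breaking C5-N3 bond should be clearly stretched there. The forming C5-C8 bond should still be long.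

The calculation now takes over. What follows is electronic energy at ωB97M-V/def2-TZVP on geometries from B3LYP-D3(BJ)/def2-SVP in the gas phase wherever nothing else is named, with each barrier counted from the complex of the two partners. Before any bond changes, the two partners can be read through their frontier orbitals. Partner A offers the HOMO of partner A at -6.4 eV at B3LYP-D3(BJ)/def2-SVP and the LUMO of partner A at 1.5 eV at B3LYP-D3(BJ)/def2-SVP. Partner B offers the HOMO of partner B at -6.6 eV at B3LYP-D3(BJ)/def2-SVP and the LUMO of partner B at 0.5 eV at B3LYP-D3(BJ)/def2-SVP. The gap from the HOMO of partner B to the LUMO of partner A at B3LYP-D3(BJ)/def2-SVP, 8.0 eV, is larger than the gap from the HOMO of partner A to the LUMO of partner B at B3LYP-D3(BJ)/def2-SVP, 7.0 eV.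

The energy of the change as a whole is the next matter. For the reaction as drawn, the calculation reports a -29.8 kcal/mol reaction energy in electronic energy between the minima at the two ends of the path at ωB97M-V/def2-TZVP//B3LYP-D3(BJ)/def2-SVP in the gas phase. The question that follows is how high the saddle point stands. The calculation gives a barrier of 77.1 kcal/mol in electronic energy above the complex of the two partners at ωB97M-V/def2-TZVP//B3LYP-D3(BJ)/def2-SVP in the gas phase. The blind forecast of 58.0 kcal/mol for the barrier in electronic energy above the complex of the two partners at ωB97M-V/def2-TZVP//B3LYP-D3(BJ)/def2-SVP in the gas phase lies 19.1 kcal/mol under the calculated value.

The geometry comes next, bond by bond. The saddle point holds the reacting atoms C5, N3, C2 and C8 in a ring of four atoms. The bond that breaks starts at a C5-N3 distance of 1.46 Å at the reactant end of the path and stands at a C5-N3 distance of 1.99 Å at the transition state. The forecast of 1.95 Å for C5-N3 is 0.04 Å shorter than the calculated value and counts as a hit. The new carbon-carbon bond comes with a C5-C8 distance of 1.52 Å at the product end of the path and a C5-C8 distance of 2.51 Å at the transition state. The forecast of 2.15 Å for C5-C8 is 0.36 Å shorter than the calculated value. The new bond to nitrogen has an N3-C2 distance of 1.48 Å at the product end of the path and an N3-C2 distance of 1.52 Å at the transition state.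

Distances alone leave the electronic side of the step open, and charges and bond orders speak to it. By bond order is meant the Wiberg bond order in the IAO basis, by charge the IAO charge, at B3LYP-D3(BJ)/def2-SVP. The charges are best read in pairs, one atom at a time. The calculation pairs -0.24 e on N3 at the reactant end of the path with -0.07 e on N3 at the transition state. The allene carbon that takes the ethyl group shows 0.00 e on C8 at the reactant end of the path and -0.28 e on C8 at the transition state. Its neighbour shows -0.01 e on C2 at the reactant end of the path and 0.13 e on C2 at the transition state. The migrating carbon shows -0.12 e on C5 at the reactant end of the path and -0.16 e on C5 at the transition state.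

The bond orders then describe the bonds themselves. The bond order of N3-C2 at the transition state, 0.88, is larger than that of C5-C8, 0.37. The two other bonds on the list show C5-N3 with a bond order of 0.46 at the transition state and C2-C8 with a bond order of 1.04.

There remains the shape of the path and the place of the saddle point on it. The path runs in two stages through a single transition state, with no minimum between them. Along the path N3-C2 changes before C5-C8, and along the path N3-C2 changes before C5-N3. How far each bond has come is the final question. N3-C2 has made 91% of its change in bond order at the transition state, and C5-N3 has made 55% of its change in bond order. C5-C8 has made 37% of its change in bond order. The guess that the bond changes would advance at the same time does not hold, as N3-C2 runs well ahead. The three forming and breaking bonds have made 61% of their change in bond order on average. The blind forecast that the transition state would be central does not hold: the saddle point is late.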